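How do the bonds change when a ketenimine meets oxamide, and how far does the barrier of that step depend on the calculation?

Start with the groups at the reacting atoms, as drawn. In the ketenimine `N=[C:7]=[CH2:6]`, C7 stands between the nitrogen and C6 and has a double bond to each. The nitrogen bears one hydrogen, C6 is a methylene end with two hydrogens, and C7 bears no hydrogen. In oxamide `N[C:8](=O)[C:1](N)=O`, the carbonyl carbons C1 and C8 are bonded to each other. Each of them bears a doubly bonded oxygen and an amino group, so the molecule is two amide groups joined at their carbons. The whole step, as drawn, is `N=[C:7]=[CH2:6].N[C:8](=O)[C:1](N)=O>>[H]/N=[C:7](\[C:1](N)=O)[CH2:6][C:8](N)=O`. Its class: steps of two public data sets, computed anew, in which bonds between the same elements form, break and change their order in the same pattern.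

Now read across the arrow. Two bonds form and one breaks. C1-C8 breaks, and the two amide groups part. C6-C8 forms, so the amide group of C8 now stands on the methylene carbon. C1-C7 forms, so the amide group of C1 now stands on C7. C6-C7 drops to a single bond. The double bond from C7 to the nitrogen stays, and the product is an open chain in which C7 carries that imine nitrogen, C1 and C6. Every hydrogen stays on the atom that bears it in the reactants, and the oxygens and amino groups stay on their carbons. At the transition state, the reacting atoms C1, C7, C6 and C8 form a ring of four atoms.

Geometries from B3LYP-D3(BJ)/def2-SVP; on them electronic energies in the gas phase, barriers from the separated molecules. This step's barrier reads 64.9 kcal/mol at M06-2X/def2-TZVP and 64.4 kcal/mol at ωB97M-V/def2-TZVP, a move by -0.5 kcal/mol. That move has a median of +0.1 kcal/mol in its class (189 steps computed alike) and runs from -1.0 kcal/mol to +1.5 kcal/mol in eight of ten: this step lies inside that span. The class's median move, +0.1 kcal/mol, is small: what counts on a next step of this class computed alike is the allowance: the barrier at M06-2X/def2-TZVP with the median added came within 1.4 kcal/mol of the barrier at ωB97M-V/def2-TZVP in eight of ten or more of these steps. For this step the sum is 65.0 kcal/mol and the barrier at ωB97M-V/def2-TZVP 64.4 kcal/mol: 0.6 kcal/mol apart, within the allowance; taken as it is, the barrier at M06-2X/def2-TZVP misses that at ωB97M-V/def2-TZVP by 0.5 kcal/mol; this step is one of the 189 steps counted.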